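`COC(=O)C[n:6]1[n:2][c:7](-c2ccccc2)[o:3][c:4]1=O`

Start with the substituents on the five-membered ring: C7 carries a phenyl group, N6 a methylene that bears a methyl ester, and C4 a carbonyl oxygen beside the ring oxygen O3. The step as drawn is `COC(=O)C[n:6]1[n:2][c:7](-c2ccccc2)[o:3][c:4]1=O>>COC(=O)C[N-:6][N+:2]#[C:7]c1ccccc1.O=[C:4]=[O:3]`. The step drawn here, read from left to right, is a loss of carbon dioxide from a 1,3,4-oxadiazol-2(3H)-one to a nitrile imine. The bonds C7-O3 and N6-C4 break, and nothing else in the drawing parts.

What would that cost? The forecaster reasoned that two strong sigma bonds and the delocalization of the ring would have to go before carbon dioxide paid anything back. It concluded that the step should be hard to start thermally. The forecaster thought the nitrile imine a high-energy dipole, and it reasoned that carbon dioxide would not repay the lost bonds and delocalization. It expected conjugation with the phenyl group and inductive help from the ester to moderate that cost, and it still expected the step to be uphill.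

Any number needs its terms fixed. What follows is electronic energy at ωB97M-V/def2-TZVP on geometries from B3LYP-D3(BJ)/def2-SVP in the gas phase wherever nothing else is named, with each barrier counted from the reactant at its lowest located minimum. How high is the saddle point? The calculation gives a 57.9 kcal/mol barrier in electronic energy above the reactant at its lowest located minimum at ωB97M-V/def2-TZVP//B3LYP-D3(BJ)/def2-SVP in the gas phase. On that height, the blind forecast of 40.0 kcal/mol for the barrier in electronic energy above the reactant at its lowest located minimum at ωB97M-V/def2-TZVP//B3LYP-D3(BJ)/def2-SVP in the gas phase came out 17.9 kcal/mol too low.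

Is a bare electronic energy the right quantity to quote? Including the vibrational ground state brings a 54.9 kcal/mol barrier in electronic energy with zero-point energy above the reactant at its lowest located minimum at ωB97M-V/def2-TZVP//B3LYP-D3(BJ)/def2-SVP in the gas phase. The enthalpy of activation is the enthalpy difference between saddle point and reactant, which adds thermal energy and a pressure-volume term to the zero-point-corrected electronic energy. Here that quantity stands as a 55.5 kcal/mol barrier in enthalpy above the reactant at its lowest located minimum at ωB97M-V/def2-TZVP//B3LYP-D3(BJ)/def2-SVP in the gas phase. What about free energy? The calculation arrives at a 53.6 kcal/mol barrier in free energy (harmonic, 1 atm) above the reactant at its lowest located minimum at ωB97M-V/def2-TZVP//B3LYP-D3(BJ)/def2-SVP in the gas phase. Does the treatment of the low modes matter? Their treatment after Grimme yields a 54.2 kcal/mol barrier in free energy (low modes after Grimme, 1 atm) above the reactant at its lowest located minimum at ωB97M-V/def2-TZVP//B3LYP-D3(BJ)/def2-SVP in the gas phase. And the standard state? The harmonic treatment then has a 53.6 kcal/mol barrier in free energy (harmonic, 1 M) above the reactant at its lowest located minimum at ωB97M-V/def2-TZVP//B3LYP-D3(BJ)/def2-SVP in the gas phase. The Grimme treatment has a 54.2 kcal/mol barrier in free energy (low modes after Grimme, 1 M) above the reactant at its lowest located minimum at ωB97M-V/def2-TZVP//B3LYP-D3(BJ)/def2-SVP in the gas phase.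

From where is all this counted? The minimum at the reactant end of the path is a starting point of its own, and from it comes a 57.9 kcal/mol barrier in electronic energy above the minimum at the reactant end of the path at ωB97M-V/def2-TZVP//B3LYP-D3(BJ)/def2-SVP in the gas phase.

Where does the step lead? The geometry level reports a reaction energy of 38.1 kcal/mol in electronic energy between the minima at the two ends of the path at B3LYP-D3(BJ)/def2-SVP in the gas phase. The path ends with a reaction energy of 44.4 kcal/mol in electronic energy between the minima at the two ends of the path at ωB97M-V/def2-TZVP//B3LYP-D3(BJ)/def2-SVP in the gas phase. Separation brings a reaction energy of 50.6 kcal/mol in electronic energy between the separate, relaxed molecules of the two sides at ωB97M-V/def2-TZVP//B3LYP-D3(BJ)/def2-SVP in the gas phase. The blind forecast of 20.0 kcal/mol for the reaction energy in electronic energy between the separate, relaxed molecules of the two sides at ωB97M-V/def2-TZVP//B3LYP-D3(BJ)/def2-SVP in the gas phase came out 30.6 kcal/mol too low.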